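In `CC[C@H:4]([CH:2]=[CH2:9])[N+:7](C)(C)[O-:1]>>CC/[CH:4]=[CH:2]\[CH2:9][O:1][N:7](C)C`, C9-O1 forms and C4-N7 breaks. As drawn, from left to right, this step is a [2,3]-Meisenheimer rearrangement of an allylic amine oxide. On the left stands the amine oxide, in which N7 bears a formal positive charge and O1 a formal negative charge. C4 is a stereocentre that carries an ethyl group, and it is joined both to N7 and to the vinyl group, whose terminal methylene carbon is C9. The reacting atoms form an open chain of five, running O1, N7, C4, C2, C9, with the oxygen at one end and the methylene carbon at the other. On the right stands a neutral, open-chain hydroxylamine ether with no formal charges. C2-C4 rises to a double bond and C9-C2 drops to a single bond, placing the alkene one carbon along the chain. This double bond is drawn cis, with the ethyl group and C9 on the same side, and C4 is no longer a stereocentre. For both reaction energies the reactant side's energy is taken off the product side's: a difference between the reactant and the product, each at its lowest located minimum; the geometries, the harmonic frequencies and the energies all come from one level, B3LYP-D3(BJ)/def2-SVP in the gas phase; throughout this class one molecule becomes another; for the free energies every species is an ideal gas at 1 atm and 298.15 K; the entropy term is minus the temperature times the change of entropy, product side less reactant side, a plus sign for entropy lost. For this step the calculation gives a reaction energy of -15.9 kcal/mol in electronic energy and of -17.7 kcal/mol in free energy: its correction is -1.8 kcal/mol. By itself the entropy term is -1.9 kcal/mol: no molecule is gained or lost, so almost none of the free motion becomes vibration, or vibration free motion; beside the entropy term stands +0.1 kcal/mol of zero-point energy and thermal enthalpy. For the 17,607 computed steps of whatever class in which one molecule becomes another, the largest with 26 non-hydrogen atoms, the corrections centre on a median of +0.1 kcal/mol, with four in five between -1.6 kcal/mol and +3.1 kcal/mol; a step of an unknown class can go by the rule by the count of molecules: its electronic reaction energy alone, with a margin of 3.0 kcal/mol. The 91 steps counted for this class have their median correction at -1.8 kcal/mol, and four in five of the corrections lie between -2.5 kcal/mol and -1.0 kcal/mol; this step's own correction lies inside that range. The reaction energy in free energy of a further step of this class is estimated as its electronic reaction energy less 1.8 kcal/mol, the margin being 0.8 kcal/mol (how far that range reaches from its median: at least four in five of the counted steps stay within that margin); it is the correction's spread that the margin measures: how accurate the reaction energy is at this level is another matter. This step by the count of molecules: -15.9 kcal/mol unchanged, against -17.7 kcal/mol from the calculation, a gap of 1.8 kcal/mol, inside the count's margin of 3.0 kcal/mol. With the class's median, -15.9 kcal/mol less 1.8 kcal/mol, the estimate for this step, -17.7 kcal/mol, meets the computed value to the tenth; the nearer estimate is the class's.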